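`CO[CH2:3][CH2:4][Se@@:2](C)=[O:7]>>CO[CH:3]=[CH2:4].C[Se:2][OH:7]`

`COC(=O)[CH2:3][CH2:4][Se@@:2](C)=[O:7]>>COC(=O)[CH:3]=[CH2:4].C[Se:2][OH:7]`

One class holds both reactions shown: taken from left to right as drawn, either one is a selenoxide syn elimination.

The one change: the 2-methoxyethyl member has a methoxy group on C3, bonded through its oxygen, and the 2-(methoxycarbonyl)ethyl member has a methoxycarbonyl group there, bonded through its carbonyl carbon. On the left-hand side of each member stands one molecule, a selenoxide: Se2 bears a methyl group, a doubly bonded O7 and the C4 end of the C3-C4 chain. On the right-hand side stand two molecules. One is an alkene, with the changed group still on C3. The other is identical for both members: Se2 bears the methyl group and a singly bonded O7, which carries the former H3. The H3-O7 bond forms. The H3-C3 and C4-Se2 bonds break. C3-C4 rises to a double bond. On both sides the changed group sits directly on C3, an atom whose bonds change, and next to C4.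

The four numbers rest on the structures optimised at B3LYP-D3(BJ)/def2-SVP, on which the harmonic frequencies are computed at the same level; either member's reaction energy is a difference between the separate, relaxed molecules of the two sides: right-hand side less left-hand side; the four reaction energies are computed at B3LYP-D3(BJ)/def2-SVP for the gas phase; two reaction energies within 1.0 kcal/mol of each other are too close to call; otherwise the more negative one is named as the lower; zero-point correction means adding, for each molecule, the energy that its harmonic vibrations keep at absolute zero.

For the reaction energy in electronic energy the calculation returns -1.0 kcal/mol for the 2-methoxyethyl member and 3.0 kcal/mol for the 2-(methoxycarbonyl)ethyl member; the 2-methoxyethyl member's reaction energy is the lower of the two, by 4.0 kcal/mol.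

In the zero-point-corrected energy the reaction energy of the 2-methoxyethyl member is -3.2 kcal/mol and that of the 2-(methoxycarbonyl)ethyl member 1.0 kcal/mol; the 2-methoxyethyl member's reaction energy is the lower of the two, by 4.2 kcal/mol.

On paper, the 2-(methoxycarbonyl)ethyl member's reaction forwards and the 2-methoxyethyl member's backwards add up to an exchange, whose energy is the 2-(methoxycarbonyl)ethyl member's reaction energy less the 2-methoxyethyl member's.

As the kind of energy changes, the 2-methoxyethyl member's reaction energy shifts by -2.2 kcal/mol, the 2-(methoxycarbonyl)ethyl member's by -2.0 kcal/mol: the difference goes from +4.0 kcal/mol to +4.2 kcal/mol, a change of 0.2 kcal/mol.

The count for this class covers 56 pairs built from 61 reactions: the median sizes are 2.3 kcal/mol for the shift of a reaction energy and 0.2 kcal/mol for the change of a difference; in eight pairs out of ten the change stays at 0.3 kcal/mol or less; ranking is possible in electronic energy for 41 pairs: in the zero-point-corrected energy the ranking comes out the same in 41, opposite in none, too close to call in none; this pair is part of that count.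

If a further pair from the class is to be judged, take the difference in the zero-point-corrected energy to be its value in electronic energy: within 0.3 kcal/mol of that value eight times out of ten; the ranking is kept in 41 of 41 ranked pairs; the 0.2 kcal/mol of a difference compares with 2.3 kcal/mol for a reaction energy on its own: at least double; agreement between the two settings is counted; the accuracy of the harmonic treatment is a separate matter.

Held against that rule, this pair's difference changes by 0.2 kcal/mol, within the rule's 0.3 kcal/mol; and the 2-methoxyethyl member keeps the lower reaction energy from electronic energy to the zero-point-corrected energy.

How often such an estimate holds was counted on some computed cases of the class; for further cases it may hold less often.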